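A: Begin with what the forecaster had in front of it: the two drawn structures, the bonds that change, the method and the medium. It had no energy, no distance and no bond order from the calculation.

B: Then put the structures down as they are drawn.

A: The reactant is `[H]/N=[C:8](\C)[NH:9][N:4]=[O:5]`. C8 carries a methyl group and an imino nitrogen, and it is bonded to N9. N9 bears a hydrogen and is bonded to N4, and N4 is double-bonded to O5. The product is `[H]/N=[C:8](\C)[O:5]/[N:4]=[N:9]/[H]`.

B: What changes between the two drawings?

A: C8-O5 forms and N9-C8 breaks. N9-N4 rises to a double bond, and N4-O5 drops to a single bond. The carbon moves from one end of the three-atom chain to the other, so at the transition state the reacting atoms form a ring of four atoms.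

B: How did the forecaster get from that to a barrier?

A: The forecaster reasoned that a small cyclic transition state of this kind would be costly, both electronically and geometrically. It then expected two things to ease the climb. The forecaster thought C8 would turn electron-poor while it changed partners, and that the imino nitrogen could donate into it. It also expected the negative character on N9 to spread over the chain of N9, N4 and O5, so that the leaving end should be a reasonably good one.

B: And the geometry?

A: The forecaster pictured a fairly symmetric ring, in which the two bonds to C8 would be stretched to roughly equal lengths. The forecaster assumed that trading a carbon-nitrogen bond for a carbon-oxygen bond should cost or yield next to nothing in energy, so it expected a central transition state.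

B: Start with the distances, then. What is the forming bond like at the saddle point?

A: The optimised structure has C8-O5 at 1.90 Å at the transition state. For this bond, the forecast of 1.95 Å for C8-O5 came out 0.05 Å too long, which counts as a hit.

B: And the bond that is being given up?

A: It starts with N9-C8 at 1.42 Å at the reactant end of the path, and the saddle point shows N9-C8 at 1.92 Å at the transition state. The forecast of 1.90 Å for N9-C8 came out 0.02 Å too short, which counts as a hit.

B: Lengths are one measure. How far have the bonds come electronically?

A: A word on the terms: bond orders are Wiberg bond orders in the IAO basis and charges are IAO charges. At the saddle point the calculation finds a bond order of 0.40 for C8-O5 at the transition state and a bond order of 0.43 for N9-C8. Counted as progress, C8-O5 has covered 44% of the way to its product bond order, and N9-C8 has covered 60% of the way to its product bond order.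

B: What about the two of them averaged?

A: There, the two forming and breaking bonds have made 52% of their change in bond order on average. On where the saddle point lies along the path, the blind forecast that the transition state would be central holds: this is a central transition state.

B: What about the two bonds that only change their order?

A: The computed structure carries a bond order of 1.63 for N9-N4 at the transition state and a bond order of 1.38 for N4-O5.

B: Now the energy. Under which convention?

A: Throughout, the level is B3LYP-D3(BJ)/def2-SVP in the gas phase and the energies are given in electronic energy, unless something else is named; a barrier is counted from the minimum at the reactant end of the path. Two other functionals were tried on the same structures, which yields a 45.0 kcal/mol barrier in electronic energy above the minimum at the reactant end of the path at M06-2X/def2-TZVP//B3LYP-D3(BJ)/def2-SVP in the gas phase and a 42.4 kcal/mol barrier in electronic energy above the minimum at the reactant end of the path at ωB97M-V/def2-TZVP//B3LYP-D3(BJ)/def2-SVP in the gas phase.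

B: And the value that the forecast was aimed at?

A: The climb comes out as a 43.5 kcal/mol barrier in electronic energy above the minimum at the reactant end of the path at B3LYP-D3(BJ)/def2-SVP in the gas phase. Against that number, the blind forecast of 31.0 kcal/mol for the barrier in electronic energy above the minimum at the reactant end of the path at B3LYP-D3(BJ)/def2-SVP in the gas phase came out 12.5 kcal/mol too low.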